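Student: If I see only the two drawn structures of this allyl shift, how near can I get to the transition state and its barrier?

Tutor: Let me take you through one attempt. The forecaster thought of a sigmatropic shift of the allyl group as soon as it saw `[CH2:6]=[CH:5][CH2:8][O:4][c:3]1[cH:10][cH:7][cH:9]cc1CC` and `[CH2:8]=[CH:5][CH2:6][C@@H:10]1[CH:7]=[CH:9]C=C(CC)[C:3]1=[O:4]`. Read the drawings yourself. The ether oxygen O4 sits on ring carbon C3 and carries the allyl chain C8, C5, C6. One neighbour of C3 bears the ethyl group. The other neighbour, C10, bears only a hydrogen. In the product the allyl group hangs on C10 through C6, its double bond has moved from C5-C6 to C5-C8, and O4 has become a carbonyl oxygen. So C10-C6 forms and O4-C8 breaks. The six atoms C10, C3, O4, C8, C5 and C6 make up the ring at the transition state, and its shape is a boat.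

On the barrier, the forecaster reasoned that the benzene ring gives up its cyclic conjugation and that a strong bond from carbon to oxygen is lost. It reasoned that the growing carbon-carbon bond and the developing carbonyl would repay only part of this cost at the saddle point. The forecaster expected the boat arrangement to cost more than a chair would. On the geometry, the forecaster pictured a saddle point of the dissociative kind, in which the bond to oxygen would already be stretched while the new carbon-carbon bond would still be long. Weighing these two bonds, the forecaster judged that the saddle point would lie about midway along the path.

Now to the calculation, geometry to begin with. In the ether the optimised structure has O4-C8 measuring 1.42 Å at the reactant end of the path. At the saddle point the same bond appears as O4-C8 measuring 2.22 Å at the transition state. The forecast of 1.95 Å for O4-C8 came out 0.27 Å too short. The other end of the allyl chain comes next, and there the structure shows C10-C6 measuring 2.29 Å. As for that distance, the forecast of 2.25 Å for C10-C6 came out 0.04 Å too short, which counts as a hit. In the dienone the finished bond appears as C10-C6 measuring 1.57 Å at the product end of the path.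

How far have the two bonds come? A word on definitions: charges are IAO charges and bond orders are Wiberg bond orders in the IAO basis, at B3LYP-D3(BJ)/def2-SVP. By that count O4-C8 has covered 74% of the way to its product bond order at the transition state, while C10-C6 has covered 35% of the way to its product bond order. The two forming and breaking bonds have made 55% of their change in bond order on average. On where the saddle point lies, the blind forecast that the transition state would be central holds: this is a central transition state.

That leaves the height. For the energies, the level is ωB97X-D/def2-SVP//B3LYP-D3(BJ)/def2-SVP in the gas phase and the energies are given in electronic energy, unless something else is named; a barrier is counted from the minimum at the reactant end of the path. The climb from the ether comes out as a barrier of 44.7 kcal/mol in electronic energy above the minimum at the reactant end of the path at ωB97X-D/def2-SVP//B3LYP-D3(BJ)/def2-SVP in the gas phase. The blind forecast of 36.0 kcal/mol for the barrier in electronic energy above the minimum at the reactant end of the path at ωB97X-D/def2-SVP//B3LYP-D3(BJ)/def2-SVP in the gas phase came out 8.7 kcal/mol too low.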